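`C[SiH:9](C)[O:6]/[CH:5]=[CH:3]\[C:7](c1cc(F)cc(F)c1)=[O:1]`

As drawn, a dimethylsilyl group sits on O6 and a difluorophenyl ring sits on C7 in the reaction `C[SiH:9](C)[O:6]/[CH:5]=[CH:3]\[C:7](c1cc(F)cc(F)c1)=[O:1]>>C[SiH:9](C)[O:1]/[C:7](c1cc(F)cc(F)c1)=[CH:3]\[CH:5]=[O:6]`. As drawn, from left to right, this step is a 1,5-shift of a silyl group between the two oxygens of a silyl enol ether of a 1,3-dicarbonyl compound. The reactant `C[SiH:9](C)[O:6]/[CH:5]=[CH:3]\[C:7](=[O:1])c1cc(F)cc(F)c1` holds a chain of five reacting heavy atoms, O6, C5, C3, C7 and O1, with Si9 attached at the O6 end. The silicon atom Si9 bears two methyl groups and one hydrogen, and its fourth bond runs to O6. C5 bears O6 and one hydrogen, C3 bears one hydrogen, and these two carbons share the drawn double bond. That double bond is drawn cis, with O6 and C7 on the same side. C7 is a ketone carbon: it is double-bonded to O1 and singly bonded to C3 and to the aromatic ring. The two fluorine atoms of that ring stand meta to the ring carbon bonded to C7, and no ring atom is among the reacting atoms. O1 carries no other substituent in the reactant. Between the two sides, O1-Si9 forms and O6-Si9 breaks. C7-C3 rises to a double bond and C5-O6 rises to a double bond. O1-C7 drops to a single bond and C3-C5 drops to a single bond. The product `C[SiH:9](C)[O:1]/[C:7](=[CH:3]\[CH:5]=[O:6])c1cc(F)cc(F)c1` has the dimethylsilyl group on O1, a new double bond drawn cis between C7 and C3, with O1 and C5 on the same side, and an aldehyde group at C5. On geometries from B3LYP-D3(BJ)/def2-SVP throughout: electronic energies in the gas phase, with barriers from the reactant at its lowest located minimum. This step's barrier is 8.7 kcal/mol at B3LYP/def2-SVP and 7.9 kcal/mol at B3LYP-D3(BJ)/def2-SVP: it moves by -0.8 kcal/mol. That move has a median of -0.3 kcal/mol in its class (96 steps computed alike) and runs from -0.8 kcal/mol to +0.4 kcal/mol in eight of ten: this step lies at the lower edge of that span. The class's median move, -0.3 kcal/mol, is small: what counts on a next step of this class computed alike is the allowance: the barrier at B3LYP/def2-SVP with the median added came within 0.7 kcal/mol of the barrier at B3LYP-D3(BJ)/def2-SVP in eight of ten or more of these steps. This step's own sum, 8.4 kcal/mol, misses its barrier at B3LYP-D3(BJ)/def2-SVP by 0.5 kcal/mol: within the allowance; with nothing added the two barriers lie 0.8 kcal/mol apart; this step is one of the 96 steps counted.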